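Read the reactant as drawn in `C[CH:6](C)[CH:2](N)[N:8]=[O:3]>>C[CH:6](C)/[N+:8]([O-:3])=[CH:2]/N`: C2 carries an amino group, a hydrogen and a nitroso group, and the carbon next to it, C6, carries two methyl groups and a hydrogen. The steps of one class all share one pattern of changing bonds between the same elements; in this step a carbon-nitrogen bond forms, a carbon-carbon bond breaks, a carbon-nitrogen single bond becomes a double bond and a nitrogen-oxygen double bond becomes a single bond; the members are steps that start from one molecule, taken from a public data set and computed anew. In the steps of one class the same bonds change and the same ones share an atom; the members have at most 8 non-hydrogen atoms.

The reactant is an open-chain nitroso compound. Its isopropyl group is joined through C6 to C2, and C2 is the one carbon that holds both nitrogens, the amino nitrogen and N8. N8 has two neighbours as drawn: C2 by a single bond and O3 by a double bond. O3 is a terminal atom and bears no hydrogen, and the reactant as drawn has no formal charges. C2-C6 breaks. C6-N8 forms in the same step, which gives N8 a third neighbour. C2-N8 rises to a double bond and N8-O3 drops to a single bond. At the saddle point, three of the four labelled atoms form a ring and the fourth lies outside it. The product is a nitrone: N8 now bears the isopropyl group and a formal positive charge, O3 bears a formal negative charge, and C2 is left with its hydrogen and its amino group beside the new double bond.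

Both barriers count from the minimum at the reactant end of the path, at B3LYP-D3(BJ)/def2-SVP in the gas phase, with geometries and harmonic frequencies of that level; in this class one molecule passes through the saddle point. The zero-point energy is the vibrational energy left at absolute zero; the saddle point's share less the starting point's is added to the electronic barrier. The electronic barrier of this step, 31.4 kcal/mol, becomes 29.5 kcal/mol with zero-point energy: the correction amounts to -1.9 kcal/mol. Among 31 steps of this class the correction runs from -2.4 kcal/mol to -1.0 kcal/mol in four cases of five, with -1.7 kcal/mol as its median; the step told here lies inside that range. For a further step of the class: its electronic barrier less 1.7 kcal/mol, margin 0.7 kcal/mol: enough in at least four of five counted steps. Tried on this step: 31.4 kcal/mol with 1.7 kcal/mol taken off comes to 29.7 kcal/mol; the calculation gives 29.5 kcal/mol: 0.2 kcal/mol off, inside the margin.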